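`C1C(CCCC1)CCOc1c2C[N:9](C)C[C@@H](c2ccc1)O.[CH3:7][Br:2]`

A: The bonds at stake are N9-C7 and C7-Br2, in this step: `C1C(CCCC1)CCOc1c2C[N:9](C)C[C@@H](c2ccc1)O.[CH3:7][Br:2]>>c1c2c(c(OCCC3CCCCC3)cc1)C[N+:9](C[C@@H]2O)([CH3:7])C.[Br-:2]`. In the substrate N9 bears three carbon substituents, and in the bromomethane C7 is bonded to Br2. N9-C7 forms and C7-Br2 breaks. In the product N9 bears four carbon substituents and a formal positive charge, and Br2 stands alone as an anion.

B: The step is an SN2 attack on an alkyl halide by a tertiary amine.

A: Then the questions are plain. How high is the saddle point of this step? And which number do we call its barrier, when the kind of energy and the place where the count begins can both vary?

B: Fix a convention, then. What is the base case?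

A: One convention serves throughout: barriers count from the separate molecules, as gas-phase electronic energy, where nothing else is named. A neural network potential named OrbMol v2 yielded both geometries and energies. The saddle point of this step carries a 22.8 kcal/mol barrier in electronic energy above the separate molecules. The path was traced from a single initial conformer.

B: That is the bare electronic energy. What becomes of the number in free energy?

A: The barrier measured from the separated molecules rises by 12.8 kcal/mol once free energy (Grimme's treatment of low modes, 1 atm and 298 K) is used instead of electronic energy. The step then carries a 35.6 kcal/mol barrier in free energy above the isolated molecules.

B: What does the treatment of the low modes do?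

A: It gives each vibration an entropy between that of a harmonic oscillator and that of a free rotor, the softer the vibration the closer to the rotor, while zero-point energy and enthalpy stay harmonic.

B: Now the other choice. Does the count begin with the two molecules apart, or with the two partners in contact, and how far apart do those two references lie?

A: From the complex of both partners the electronic barrier is 3.9 kcal/mol higher than from the separated molecules. The calculation puts the step at a 26.7 kcal/mol barrier in electronic energy above the two partners' complex.

B: And in free energy, from that same reference?

A: There this step carries a 29.4 kcal/mol barrier in free energy above the partners' complex. The potential aims to copy ωB97M-V/def2-TZVPD.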